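I look at the groups on the reacting atoms in `CC(=O)[C@@H:2]1[C:6](=O)[O:7][C:8]1=C(C)C>>CC(=O)[CH:2]=[C:8]=C(C)C.O=[C:6]=[O:7]`. C2 carries an acetyl group and one hydrogen. C8 carries an exocyclic double bond to a carbon with two methyl groups. C6 is the ring carbonyl carbon. O7 links C6 to C8. The reactant holds a four-membered ring. Now I settle what must change. C2-C6 breaks. O7-C8 breaks. C2-C8 rises to a double bond. C6-O7 rises to a double bond. That leaves carbon dioxide and an allene bearing the acetyl group.

The step drawn here, read from left to right, is a loss of carbon dioxide from a 4-alkylidene beta-lactone to an allene.

Next I write down what a forecaster made of these structures. The forecaster reasoned that stretching C2-C6 would put negative charge on C2 and that the acetyl group would stabilize it. It reasoned that O7-C8 would be held back by the demanding change of C8 from trigonal to linear. The forecaster expected C2-C6 to lengthen first and O7-C8 to follow. The forecaster reasoned that the step should run strongly downhill and that this should pull the transition state forward. It also reasoned that the change at C8 should keep the transition state from coming very early. The forecaster guessed a central transition state. It reasoned that the acetyl group should help to lower the barrier. The forecaster pictured one transition state and one continuous descent.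

Now I walk the path. I fix the conventions here. The level is B3LYP-D3(BJ)/def2-SVP in the gas phase and the energies are given in electronic energy, unless something else is named; a barrier is counted from the minimum at the reactant end of the path. By bond order is meant the Wiberg bond order in the IAO basis, by charge the IAO charge.

I begin with C2-C6 and O7-C8, the two bonds that break. At 2% of the stretch of the path in which the bonds change the electronic energy at B3LYP-D3(BJ)/def2-SVP in the gas phase is 7.6 kcal/mol above the minimum at the reactant end of the path, with C2-C6 at 1.55 Å (bond order 0.89), O7-C8 at 1.57 Å (0.86).

Where does the transition state lie? The transition state comes at 57% of the stretch of the path in which the bonds change. The blind forecast that the transition state would be central does not hold: judged by how far the bond changes have come at the transition state, 62% on average (under 40% early, over 60% late), the transition state is late; the per cent of the stretch says where it lies on the way, which is another measure.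

What do C2-C6 and O7-C8 look like there? At 57% of the stretch of the path in which the bonds change the electronic energy at B3LYP-D3(BJ)/def2-SVP in the gas phase is 40.4 kcal/mol above the minimum at the reactant end of the path, with C2-C6 at 1.86 Å (bond order 0.48), O7-C8 at 2.09 Å (0.23). O7-C8 is further along than C2-C6 at the transition state.

How high is that saddle point? The calculation gives a barrier of 43.9 kcal/mol in electronic energy above the minimum at the reactant end of the path at ωB97M-V/def2-TZVP//B3LYP-D3(BJ)/def2-SVP in the gas phase. The path itself has a barrier of 40.4 kcal/mol in electronic energy above the minimum at the reactant end of the path at B3LYP-D3(BJ)/def2-SVP in the gas phase. The blind forecast of 31.0 kcal/mol for the barrier in electronic energy above the minimum at the reactant end of the path at B3LYP-D3(BJ)/def2-SVP in the gas phase was 9.4 kcal/mol too low.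

Do the two bonds change together or one after the other? The blind forecast that C2-C6 would change before O7-C8 along the path has the numbers leaning against it: they put O7-C8 ahead, though not by enough on every measure for a firm call. Bond by bond, C2-C6 is half changed at 58% of the stretch of the path in which the bonds change, and O7-C8 is half changed at 42% of that stretch.

How many stages does the path have? The blind forecast that the path would run in one stage holds: the path has a single stage.

I move beyond the saddle point and read C2-C6 and O7-C8 again. At 95% of the stretch of the path in which the bonds change the electronic energy at B3LYP-D3(BJ)/def2-SVP in the gas phase is 21.3 kcal/mol above the minimum at the reactant end of the path, with C2-C6 at 2.24 Å (bond order 0.09), O7-C8 at 2.33 Å (0.03).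

The point at 95% of that stretch is not the path's end: its energy stands 29.7 kcal/mol above the minimum at the product end of the path. The step as a whole has a reaction energy in electronic energy between the minima at the two ends of the path at B3LYP-D3(BJ)/def2-SVP in the gas phase that comes to -8.4 kcal/mol.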